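How high is the barrier of the step `[CH:1]#[N+:2][NH-:7].CN(C)[C:8]#[N:5]>>CN(C)[c:8]1[nH:7][n:2][cH:1][n:5]1`, and what margin belongs on a further step of its class?

The bonds to make are C1-N5 and N7-C8, and the bonds to give up are one each of the triple bonds C1-N2 and N5-C8. As drawn, from left to right, this step is a 1,3-dipolar cycloaddition of a nitrile imine to a nitrile.

One reactant, `[CH:1]#[N+:2][NH-:7]`, is a chain of three heavy atoms: C1 bears one hydrogen and is triply bonded to N2, N2 carries the positive formal charge, and N7 at the other end carries the negative formal charge and one hydrogen. The other reactant, `CN(C)[C:8]#[N:5]`, is dimethylcyanamide: C8 is triply bonded to the terminal N5 and singly bonded to the nitrogen of the dimethylamino group. The product, `CN(C)[c:8]1[n:5][cH:1][n:2][nH:7]1`, is a triazole ring closed by the new bonds C1-N5 and N7-C8, with both formal charges gone; C1 and N7 each bear a hydrogen, and C8 bears the dimethylamino group.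

The two barriers are taken from the separated molecules; one level serves throughout, B3LYP-D3(BJ)/def2-SVP, for geometries and harmonic frequencies too; free energies are for ideal gases at 1 atm each, 298.15 K; in this class two molecules meet at the saddle point. Three terms lead from the electronic barrier to the free energy of activation: zero-point energy, thermal enthalpy, and minus the temperature times the entropy, each as a change. The electronic barrier of this step, 3.5 kcal/mol, becomes 17.0 kcal/mol in free energy: the correction amounts to +13.5 kcal/mol. At the saddle point the two partners travel and tumble as one body; the free motion that is lost shows in the entropy term, +12.5 kcal/mol by itself. 39 of this class's steps give a median correction of +13.2 kcal/mol; their middle four fifths span +12.2 kcal/mol to +14.0 kcal/mol; the step told here lies inside that range. Adding 13.2 kcal/mol to the electronic barrier of each of these steps gave the one in free energy to within 1.0 kcal/mol in at least four cases in five: the margin to keep. Checked on this step itself: 16.7 kcal/mol from the rule, 17.0 kcal/mol from the calculation, a distance of 0.3 kcal/mol, inside the margin.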